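`C[C:9](=[CH2:8])[CH2:1][O:3][S@:5](=O)c1ccc([N+](=O)[O-])cc1>>C[C:9]([CH2:8][S:5](=O)(c1ccc([N+](=O)[O-])cc1)=[O:3])=[CH2:1]`

`COc1cccc([S@@:5](=O)[O:3][CH2:1][C:9](C)=[CH2:8])c1>>COc1cccc([S:5](=O)([CH2:8][C:9](C)=[CH2:1])=[O:3])c1`

As drawn, from left to right, either reaction is a [2,3] rearrangement of an allyl sulfinate to an allyl sulfone.

The single change between the two structures is on the aryl ring at S5: the 4-nitrophenyl member carries a nitro group on the ring carbon opposite the one bonded to S5, and the 3-methoxyphenyl member carries a methoxy group with one ring carbon between it and the carbon bonded to S5. The aryl ring sits directly on S5, an atom that gains a bond; the nitro and methoxy groups sit further off, out on that ring. Each starting material is a sulfinate: S5 carries the aryl ring, a double-bonded oxygen and O3, and O3 leads to C1, the methylene of an allyl chain. C1 is joined to C9, which bears a methyl group, and C9 is double-bonded to the end methylene C8. In both reactions the C8-S5 bond forms and the C1-O3 bond breaks, in the same step, and the reacting atoms C1, O3, S5, C8 and C9 form a ring of five atoms at the transition state. C8-C9 drops to a single bond, C9-C1 rises to a double bond, and O3-S5 rises to a double bond. The products are allyl sulfones: S5 holds two double-bonded oxygens, the aryl ring and C8, and the chain ends in the methylene C1, next to the methyl-bearing C9.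

The zero of both barriers is the reactant at its lowest located minimum; no structure is optimised anew for either level: the geometries are those of B3LYP-D3(BJ)/def2-SVP; all barriers here are electronic energies in the gas phase; which barrier is the lower is said only for gaps over 1.0 kcal/mol.

At B3LYP-D3(BJ)/def2-SVP the barrier is 36.0 kcal/mol for the 4-nitrophenyl member and 37.5 kcal/mol for the 3-methoxyphenyl member; between the two lies a gap of 1.5 kcal/mol, the 4-nitrophenyl member being the lower.

The 4-nitrophenyl member comes to a barrier of 29.3 kcal/mol at B3LYP-D3(BJ)/def2-TZVP, the 3-methoxyphenyl member to one of 31.1 kcal/mol, a gap of 1.8 kcal/mol with the 4-nitrophenyl member as the lower.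

The barriers move by -6.7 kcal/mol for the 4-nitrophenyl member and by -6.4 kcal/mol for the 3-methoxyphenyl member between B3LYP-D3(BJ)/def2-SVP and B3LYP-D3(BJ)/def2-TZVP; the gap between the two, counted as the 3-methoxyphenyl member's barrier less the 4-nitrophenyl member's, changes from +1.5 kcal/mol to +1.8 kcal/mol, by 0.3 kcal/mol.

Taking the counted pairs of the class together, 69 pairs of 54 reactions, a single barrier moves by a median of 6.5 kcal/mol, the gap of a pair by a median of 0.7 kcal/mol, signs left aside; eight of ten gaps stay within 1.1 kcal/mol; taken over the 43 pairs whose gap is called at B3LYP-D3(BJ)/def2-SVP: the same order at B3LYP-D3(BJ)/def2-TZVP in 33, the other order in none, too close to call in 10; this pair is one of those counted.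

With a further pair of the class in view, the gap at B3LYP-D3(BJ)/def2-SVP stands for the gap at B3LYP-D3(BJ)/def2-TZVP, give or take 1.1 kcal/mol in eight cases of ten; a barrier by itself moves by 6.5 kcal/mol in the median, at least twice as far as a gap (0.7 kcal/mol); these numbers are on the change of level alone, not on how true either level is.

Worked on this pair: a move of 0.3 kcal/mol, within the allowance of 1.1 kcal/mol; and the order stands: the lower barrier is the 4-nitrophenyl member's at B3LYP-D3(BJ)/def2-SVP and at B3LYP-D3(BJ)/def2-TZVP.

How often such an estimate holds was counted on some computed cases of the class; for further cases it may hold less often.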